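Bonds to make and break, by label, in `CC[C:4](=[O:1])[N-:2][N+:8]#[C:5]c1ccccc1>>CC[c:4]1[o:1][c:5](-c2ccccc2)[n:8][n:2]1`: C5-O1 to make, none to break. As drawn, from left to right, this step is a ring closure of an N-acyl nitrile imine to a 1,3,4-oxadiazole.

Reactant, walked from the oxygen end: it is an open chain of five heavy atoms, O1, C4, N2, N8, C5, with one substituent on each of the two carbons. O1 is a carbonyl oxygen, doubly bonded to C4 and bonded to nothing else. C4 bears the ethyl group and has a single bond to N2. N2 carries the formal negative charge and has two neighbours, C4 and N8. N8 carries the formal positive charge and is triply bonded to C5. C5 has the phenyl group as its other neighbour. The two formal charges sit on adjacent nitrogens and cancel, so the molecule is neutral overall. O1 and C5 are the two ends of the chain, and the reactant has no bond between them.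

Now the changes, one at a time. C5-O1 is the new bond. It joins the two ends of the chain, so a five-membered ring closes. With the product's ring drawn in localised bonds, N2-C4 rises to a double bond and C4-O1 drops to a single bond. C5-N8 is triple in the reactant and double in that drawing. No hydrogen moves, and the ethyl and phenyl groups keep their places on C4 and C5. What is new in the product is the ring itself, with both formal charges gone and O1 now bearing two carbon neighbours, C4 and C5.

Both barriers count from the reactant at its lowest located minimum, at B3LYP-D3(BJ)/def2-SVP, with geometries and harmonic frequencies of that level, as an ideal gas at 298.15 K and 1 atm; in this class one molecule passes through the saddle point. From electronic to Gibbs free energy a barrier adds three changes: zero-point energy, thermal enthalpy, and entropy times minus the temperature. In electronic energy 6.5 kcal/mol, in free energy 8.0 kcal/mol: this reaction's correction comes to +1.5 kcal/mol. By itself the entropy term is +2.4 kcal/mol: on one molecule's way to the saddle point, translation and nearly all rotation stay as they were. Over 97 counted reactions of the class: a median of +0.8 kcal/mol, +0.4 kcal/mol to +1.4 kcal/mol for four in five; here it lies over that range. For a further reaction of the class: its electronic barrier plus 0.8 kcal/mol, margin 0.6 kcal/mol: enough in at least four of five counted reactions. This reaction's own sum, 7.3 kcal/mol, misses the computed 8.0 kcal/mol by 0.7 kcal/mol: outside the margin.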